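I start with what the forecaster could see. It had the structures, the bonds that change, the level, the medium and the question. It had no number from the calculation. The reaction it faced is this: `CC[N:3]=[N+:2]=[N-:5].COC(=O)CC[C:1]#[CH:4]>>CC[n:3]1[n:2][n:5][c:1](CCC(=O)OC)[cH:4]1`. As drawn, from left to right, this step is a 1,3-dipolar cycloaddition of an azide to an alkyne. Partner A is `CC[N:3]=[N+:2]=[N-:5]`, which bears N2, N3 and N5, and partner B is `[CH:4]#[C:1]CCC(=O)OC`, which bears C1 and C4.

I read the drawing myself before going on. N3 carries the ethyl group. N2 is the middle nitrogen. N5 is the open end of the chain of three nitrogens. C4 is the alkyne end with the hydrogen on it. C1 carries the chain that ends in the ester group. Two methylene groups stand between C1 and the carbonyl carbon. Two bonds form, and I name them: N3-C4 and N5-C1. The product is a ring of five atoms, made up of N3, N2, N5, C1 and C4. That much is settled by the drawing alone.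

The forecaster judged both partners to be essentially unactivated. It thought the alkyl groups on both sides were weak donors with little electronic bias. It reasoned that the ester group was too remote from the alkyne to conjugate. The forecaster concluded that distortion would set the barrier, the cost of bending the linear azide and the linear alkyne toward the ring. It guessed one figure for that barrier above the complex of the two partners. The forecaster expected the two forming bonds to differ slightly. It reasoned that N3-C4 would be the shorter one, since C4 looked less hindered. It reasoned that N3 was the more nucleophilic end. It expected N5-C1 to be somewhat longer. The forecaster concluded that the large distortion and the unfinished bonds would make the transition state central, neither early nor late.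

Now I go to the calculation. I begin with the saddle point itself. It has a single imaginary frequency of 459i cm-1, and the path runs in one stage. Next I want its height. The setting, unless another is named: electronic energy, ωB97M-V/def2-TZVP//B3LYP-D3(BJ)/def2-SVP, the gas phase, with a barrier measured from the complex of the two partners. In the calculation the partners face a barrier of 24.0 kcal/mol above the complex of the two partners, in electronic energy at ωB97M-V/def2-TZVP//B3LYP-D3(BJ)/def2-SVP in the gas phase. The blind forecast of 25.0 kcal/mol for the barrier in electronic energy above the complex of the two partners at ωB97M-V/def2-TZVP//B3LYP-D3(BJ)/def2-SVP in the gas phase came out 1.0 kcal/mol too high, which counts as a hit.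

Past the saddle point the ring is complete, and I note a reaction energy that comes to -70.2 kcal/mol between the minima at the two ends of the path, in electronic energy at ωB97M-V/def2-TZVP//B3LYP-D3(BJ)/def2-SVP in the gas phase.

I look at the frontier orbitals next. Partner A brings the HOMO of partner A at -7.0 eV at B3LYP-D3(BJ)/def2-SVP and the LUMO of partner A at -0.7 eV at B3LYP-D3(BJ)/def2-SVP. Partner B brings the HOMO of partner B at -7.4 eV at B3LYP-D3(BJ)/def2-SVP and the LUMO of partner B at 0.1 eV at B3LYP-D3(BJ)/def2-SVP. The gap from the HOMO of partner A to the LUMO of partner B at B3LYP-D3(BJ)/def2-SVP, 7.1 eV, is larger than the gap from the HOMO of partner B to the LUMO of partner A at B3LYP-D3(BJ)/def2-SVP, 6.7 eV.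

Now the geometry of the two forming bonds. The optimised structure has N3-C4 measuring 2.14 Å at the transition state. The forecast of 2.15 Å for N3-C4 came out 0.01 Å too long, which counts as a hit. The other bond comes out with N5-C1 measuring 2.24 Å. The forecast of 2.25 Å for N5-C1 came out 0.01 Å too long, which counts as a hit. For scale, the finished ring has N3-C4 measuring 1.36 Å at the product end of the path and N5-C1 measuring 1.37 Å.

One question stays open. How far along is this structure? Charges are IAO charges and bond orders are Wiberg bond orders in the IAO basis, at B3LYP-D3(BJ)/def2-SVP. The bond order of N3-C4 at the transition state, 0.30, and that of N5-C1, 0.28, are about the same. The bonds that the partners brought with them stand at a bond order of 1.46 for N3-N2 at the transition state, a bond order of 2.13 for N2-N5 and a bond order of 2.54 for C4-C1. The imaginary mode is worth one look. Of the stretching of the two forming bonds in the imaginary mode, N3-C4 makes up 46%. Then I compare the two forming bonds on their own scale. At the transition state, N3-C4 and N5-C1 are about equally far along. N3-C4 stands at 24% of its change in bond order at the transition state, and N5-C1 stands at 21% of its change in bond order. The two forming bonds have made 22% of their change in bond order on average. The blind forecast that the transition state would be central does not hold: this is an early transition state.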